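Two methyl groups on one ring carbon and a cyclobutyl group on the neighbouring ring carbon sit at the reacting atoms of this reaction: `C[C:8]1(C)[C:3](=O)[O:9][C@H:6]1C1CCC1>>C[C:8](C)=[CH:6]C1CCC1.O=[C:3]=[O:9]`. The step drawn here, read from left to right, is a loss of carbon dioxide from a beta-lactone ([2+2] cycloreversion to an alkene).

What is the reactant? The molecule `C[C:8]1(C)[C:3](=O)[O:9][C@H:6]1C1CCC1` holds two four-membered rings: an all-carbon ring in the cyclobutyl group and the lactone ring. The lactone ring runs from C8 through C3, O9 and C6 and back to C8.

What does each ring atom bear? C8 is a quaternary carbon, with its two methyl groups and its ring bonds to C3 and C6. C3 is the carbonyl carbon: it has a double bond to an oxygen outside the ring and single bonds to C8 and O9. O9 is the ring oxygen, joining C3 to C6. C6 bears one hydrogen and the cyclobutyl group, and it is the one stereocentre drawn. No atom carries a formal charge.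

Which bonds change? Two bonds of the lactone ring break: C8-C3 and C6-O9. The remaining two ring bonds stay in place, and each of them gains order: C8-C6 rises to a double bond, and O9-C3 rises to a double bond. No new bond forms between atoms that were apart in the reactant.

What comes out? The ring opens into two molecules, `C[C:8](C)=[CH:6]C1CCC1` and `O=[C:3]=[O:9]`. The alkene has C8 with its two methyl groups and C6 with its hydrogen and the intact cyclobutyl group, and it has no stereocentre. C3 now bears two oxygens, each by a double bond.

On geometries from B3LYP-D3(BJ)/def2-SVP throughout: electronic energies in the gas phase, with barriers from the reactant at its lowest located minimum. -2.8 kcal/mol: by so much this step's barrier moves from B3LYP-D3(BJ)/def2-SVP, 35.5 kcal/mol, to B3LYP-D3(BJ)/def2-TZVP, 32.7 kcal/mol. In its class, 167 steps computed alike, the same change comes to -3.1 kcal/mol in the median and to between -3.9 kcal/mol and -2.3 kcal/mol in eight of ten: this step lies inside that span. For a next step of this class computed alike: add the class's median to the barrier at B3LYP-D3(BJ)/def2-SVP and allow for 0.8 kcal/mol: in eight of ten or more of these steps the sum lay that near the barrier at B3LYP-D3(BJ)/def2-TZVP. For this step too the sum came within the allowance: 32.4 kcal/mol, 0.3 kcal/mol from its barrier at B3LYP-D3(BJ)/def2-TZVP; with nothing added the two barriers lie 2.8 kcal/mol apart; this step is itself among the 167 steps counted.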